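I start with what is drawn. One partner is `c1ccc([C:9]#[N+:5][S-:2])cc1`, a nitrile sulfide. C9 carries the phenyl ring and is joined to N5, and N5 is joined to S2. S2 sits at the end of the chain and carries no group. N5 has a formal plus charge and S2 a formal minus charge. The other partner is `COC(=O)OC[C:8]#[CH:1]`. C1 is the terminal alkyne carbon and still has its hydrogen. C8 carries a methylene, and that methylene leads through oxygen to the methyl carbonate group.

Each end of the chain must find an alkyne carbon. Two bonds form, and I see two ways to draw them. One way is `c1ccc([C:9]#[N+:5][S-:2])cc1.COC(=O)OC[C:8]#[CH:1]>>COC(=O)OC[c:8]1[c:9](-c2ccccc2)[n:5][s:2][cH:1]1`. There C9-C8 forms and S2-C1 forms. I call it the substituted carbon at carbon path. The other way is `c1ccc([C:9]#[N+:5][S-:2])cc1.COC(=O)OC[C:8]#[CH:1]>>COC(=O)OC[c:8]1[s:2][n:5][c:9](-c2ccccc2)[cH:1]1`. There C9-C1 forms and S2-C8 forms. I call it the substituted carbon at sulfur path. Either way the product is an isothiazole, a ring of five atoms. The ring holds S2, N5, C9, C8 and C1. On one path C8 ends up beside C9 and its phenyl ring. On the other path C8 ends up beside S2, and C1 with its hydrogen stands beside C9.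

Which way should the barrier lean? The forecaster reasoned that the filled orbital of the dipole would be concentrated on S2. It reasoned that the empty orbital of the alkyne would have its larger lobe on C8. The forecaster argued that the strongest orbital match would be S2 to C8 and C9 to C1. The forecaster thought that C8 on C9 would put the carbonate-bearing methylene next to the phenyl ring. The forecaster expected that the substituted carbon at sulfur path would have the lower barrier. The forecaster thought that the two effects would add to one gap.

Unless something else is named, barriers are counted from the separated molecules and given in electronic energy, in the gas phase, at ωB97M-V/def2-TZVP//B3LYP-D3(BJ)/def2-SVP. The blind forecast that the substituted carbon at sulfur path would have the lower barrier holds: the barrier in electronic energy above the separated molecules at ωB97M-V/def2-TZVP//B3LYP-D3(BJ)/def2-SVP in the gas phase on the substituted carbon at carbon path, 9.9 kcal/mol, is higher than that on the substituted carbon at sulfur path, 8.8 kcal/mol. On the size of the gap, the blind forecast of 2.0 kcal/mol for the gap by which the substituted carbon at sulfur path would lie below the other, both barriers taken in electronic energy above the separated molecules at ωB97M-V/def2-TZVP//B3LYP-D3(BJ)/def2-SVP in the gas phase, came out 0.9 kcal/mol too large, which counts as a hit.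

Now I go to the transition states. Each path has two forming bonds, so I want two lengths and two progress figures from each. By bond order is meant the Wiberg bond order in the IAO basis, at B3LYP-D3(BJ)/def2-SVP. I take the substituted carbon at carbon path. The optimised structure has C9-C8 at 2.35 Å and S2-C1 at 2.64 Å at the transition state of the substituted carbon at carbon path. Now the bond orders of that structure. C9-C8 has covered 18% of the way to its product bond order, and S2-C1 has covered 21% of the way to its product bond order. At the transition state of the substituted carbon at carbon path, S2-C1 and C9-C8 are about equally far along.

I turn to the substituted carbon at sulfur path. Its structure shows C9-C1 at 2.26 Å and S2-C8 at 2.79 Å at the transition state of the substituted carbon at sulfur path. C9-C1 has covered 20% of the way to its product bond order, and S2-C8 has covered 17% of the way to its product bond order.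

Both saddle points are in hand, and I set the two paths side by side. The barrier in electronic energy above the separated molecules at ωB97M-V/def2-TZVP//B3LYP-D3(BJ)/def2-SVP in the gas phase of the substituted carbon at sulfur path lies 1.1 kcal/mol below that of the substituted carbon at carbon path. The substituted carbon at sulfur path is favoured over the substituted carbon at carbon path, of the paths computed.

Where do the two transition states sit on their paths? The transition state is early in both paths. And the products? The reaction energy in electronic energy between the separate, relaxed molecules of the two sides at ωB97M-V/def2-TZVP//B3LYP-D3(BJ)/def2-SVP in the gas phase on the substituted carbon at carbon path, -89.5 kcal/mol, and that on the substituted carbon at sulfur path, -88.7 kcal/mol, are about the same. One comparison remains, with the energies from the geometry optimisation. The barrier in electronic energy above the separated molecules at B3LYP-D3(BJ)/def2-SVP in the gas phase on the substituted carbon at sulfur path, 4.8 kcal/mol, is lower than that on the substituted carbon at carbon path, 6.3 kcal/mol.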